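Start with what sits on the reacting atoms. In `Cl/[CH:3]=[CH:5]/[CH:7]=[CH2:6]` a chlorine sits on C3 at one end of the chain, C6 at the other end is a plain methylene end, and C5 and C7 between them carry only hydrogen. In `c1cncc(C[CH:4]=[O:8])c1` C4 is the aldehyde carbon, double-bonded to O8, and a methylene links C4 to the pyridine ring. The reaction as drawn is `Cl/[CH:3]=[CH:5]/[CH:7]=[CH2:6].c1cncc(C[CH:4]=[O:8])c1>>Cl[C@@H:3]1[CH:5]=[CH:7][CH2:6][O:8][C@H:4]1Cc1cccnc1`. As drawn, from left to right, this step is a hetero-Diels-Alder reaction of a diene with a heterodienophile. Two new bonds form, C3-C4 and C6-O8. C4-O8 drops to a single bond, C3-C5 drops to a single bond, C7-C6 drops to a single bond, and C5-C7 rises to a double bond. The drawn product has a six-membered ring of C3, C5, C7, C6, O8 and C4.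

The forecaster reasoned that the strong carbon-oxygen pi bond should make this aldehyde a sluggish partner for an unactivated diene. The forecaster judged the pyridine ring too remote to activate the carbonyl. The forecaster expected a further energy cost for bringing the diene into its s-cis shape. The forecaster reasoned that trading two pi bonds for two sigma bonds should release energy. It reasoned that the loss of that strong carbonyl pi bond should keep the release below that of an all-carbon ring closure.

From here on, unless something else is named, an energy here is an electronic energy at ωB97M-V/def2-TZVP on geometries from B3LYP-D3(BJ)/def2-SVP in the gas phase and a barrier is counted from the separated molecules. For this saddle point the calculation finds a 24.0 kcal/mol barrier at ωB97M-V/def2-TZVP//B3LYP-D3(BJ)/def2-SVP in the gas phase, in electronic energy, above the separated molecules. The blind forecast of 28.0 kcal/mol for the barrier in electronic energy above the separated molecules at ωB97M-V/def2-TZVP//B3LYP-D3(BJ)/def2-SVP in the gas phase was 4.0 kcal/mol too high.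

The two partners can also be counted from the complex they form on the way in, a second place to start. From there the saddle point stands at a 27.8 kcal/mol barrier at ωB97M-V/def2-TZVP//B3LYP-D3(BJ)/def2-SVP in the gas phase, in electronic energy, above the complex of the two partners. The distance between the two zeros can be read at the method that gave the geometries. Counted from the complex of the two partners the barrier in electronic energy at B3LYP-D3(BJ)/def2-SVP in the gas phase is 5.9 kcal/mol higher than counted from the separated molecules. One caution: in a basis of this size each partner borrows the other's basis functions once the two are close, which lowers the complex and the transition state by a few kcal/mol against the separated molecules (basis-set superposition).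

Now keep the geometries and change the method. On the geometries optimised at B3LYP-D3(BJ)/def2-SVP, the saddle point's and those of the minima on both sides, the barrier in electronic energy above the separated molecules in the gas phase comes to 17.3 kcal/mol at B3LYP-D3(BJ)/def2-SVP, 22.1 kcal/mol at B3LYP-D3(BJ)/def2-TZVP, 24.1 kcal/mol at M06-2X/def2-TZVP and 24.0 kcal/mol at ωB97M-V/def2-TZVP. Taken one at a time, set against B3LYP-D3(BJ)/def2-SVP, B3LYP-D3(BJ)/def2-TZVP//B3LYP-D3(BJ)/def2-SVP raises the barrier, counted from the separated molecules, by 4.8 kcal/mol; both barriers are in electronic energy in the gas phase. Next, set against B3LYP-D3(BJ)/def2-SVP, M06-2X/def2-TZVP//B3LYP-D3(BJ)/def2-SVP raises the barrier, counted from the separated molecules, by 6.8 kcal/mol; both barriers are in electronic energy in the gas phase.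

Solvent comes last. Going from the gas phase to a conductor-like polarizable continuum model of acetonitrile at B3LYP-D3(BJ)/def2-SVP, in electronic energy, raises the barrier, counted from the separated molecules, by 3.0 kcal/mol, and going from the gas phase to the SMD (solvation model based on density) continuum model of acetonitrile at B3LYP-D3(BJ)/def2-SVP, in electronic energy, raises the barrier, counted from the separated molecules, by 2.8 kcal/mol. With the other solvent, going from the gas phase to a conductor-like polarizable continuum model of toluene at B3LYP-D3(BJ)/def2-SVP, in electronic energy, raises the barrier, counted from the separated molecules, by 1.6 kcal/mol, and going from the gas phase to the SMD (solvation model based on density) continuum model of toluene at B3LYP-D3(BJ)/def2-SVP, in electronic energy, raises the barrier, counted from the separated molecules, by 1.7 kcal/mol.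

Now to where the step leads. The path ends at a reaction energy of -26.5 kcal/mol at ωB97M-V/def2-TZVP//B3LYP-D3(BJ)/def2-SVP in the gas phase, in electronic energy, between the minima at the two ends of the path. The geometry method gives a reaction energy of -24.0 kcal/mol at B3LYP-D3(BJ)/def2-SVP in the gas phase, in electronic energy, between the minima at the two ends of the path. The calculation also has a reaction energy of -30.4 kcal/mol at ωB97M-V/def2-TZVP//B3LYP-D3(BJ)/def2-SVP in the gas phase, in electronic energy, between the separate, relaxed molecules of the two sides. The blind forecast of -18.0 kcal/mol for the reaction energy in electronic energy between the separate, relaxed molecules of the two sides at ωB97M-V/def2-TZVP//B3LYP-D3(BJ)/def2-SVP in the gas phase was 12.4 kcal/mol too high.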